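What has to happen to the bonds in `[H]/N=C(C)/[C:9](=[N:4]\[H])[CH2:5][CH2:1][CH3:7]>>[H]/N=C(\C)[C:9]([NH2:4])=[CH2:5].[CH2:7]=[CH2:1]`, and how high is the barrier of that step?

N4-H7 has to form, and C7-H7 and C5-C1 have to break. The steps of its class are taken from two public data sets and computed anew: those in which the same pattern of bonds between the same elements forms, breaks and changes in order. Start with the reactant, `[H]/[N:4]=[C:9]([CH2:5][CH2:1][CH3:7])\C(C)=N\[H]`, a neutral diimine on a chain of six carbons. Two neighbouring carbons each carry a double bond to a nitrogen, and each of those nitrogens bears one hydrogen. One of these two carbons is unlabelled: it carries a methyl group, and none of its bonds changes. The other is C9, with its double bond to N4, its bond to the unlabelled carbon and a propyl chain. That chain runs C5, C1, C7. C5 and C1 are methylene carbons, and C7 is the terminal methyl carbon, with H7 among its three hydrogens. Counted along the skeleton, N4 and C7 lie four bonds apart, and C5, C1 and C7 carry hydrogens alone beyond their chain bonds.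

Now take the changes in turn. H7 leaves C7 and ends on N4. C5-C1 breaks, and the chain divides between those two atoms. C1-C7 rises to a double bond. Those two carbons leave as ethene, `[CH2:7]=[CH2:1]`. C5-C9 rises to a double bond, and C9-N4 drops to a single bond. In the other product, `[H]/N=C(\C)[C:9](=[CH2:5])[NH2:4]`, N4 now bears two hydrogens, the former H7 among them, and C5 is a terminal methylene carbon. At the saddle point, N4, C9, C5, C1, C7 and H7 form a ring of six atoms.

Gas phase, electronic energies, barriers from the minimum at the reactant end of the path; the geometries come from B3LYP-D3(BJ)/def2-SVP. The barrier of this step: 46.9 kcal/mol at B3LYP/def2-SVP; 46.3 kcal/mol at B3LYP-D3(BJ)/def2-SVP; the move, -0.6 kcal/mol. Its class, 41 steps computed alike, has a median of -0.8 kcal/mol for that change, with eight of ten from -1.3 kcal/mol to -0.3 kcal/mol: this step lies inside that span. A next step of this class computed alike: its barrier at B3LYP/def2-SVP plus the class's median, give or take 0.5 kcal/mol, is what to expect at B3LYP-D3(BJ)/def2-SVP: it held in eight of ten or more of these steps. On this step itself 46.9 kcal/mol with the median added gives 46.1 kcal/mol, 0.2 kcal/mol from the 46.3 kcal/mol at B3LYP-D3(BJ)/def2-SVP: within that allowance; with nothing added the two barriers lie 0.6 kcal/mol apart; this step is one of the 41 steps counted.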